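How does this nitrone join this alkyne, atom by atom, and how high is the barrier of the step?

Start with the groups that stand on the reacting atoms in the step as drawn: `C1CC1[N+:2](=[CH2:3])[O-:4].COC[C:9]#[CH:5]>>COC[C:9]1=[CH:5][CH2:3][N:2](C2CC2)[O:4]1`.

The step drawn here, read from left to right, is a 1,3-dipolar cycloaddition of a nitrone to an alkyne.

On the nitrone, N2 carries a cyclopropyl group, a three-membered carbon ring joined to the nitrogen through one of its carbons. N2 also holds a double bond to C3 and a single bond to O4. C3 is a methylene end, with two hydrogens and no other substituent. O4 has no other neighbour. The drawn formal charges are plus on N2 and minus on O4, so the nitrone is neutral overall.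

On the alkyne, C5 and C9 are joined by a triple bond. C5 is the terminal carbon and bears one hydrogen. C9 is the internal carbon and bears a methoxymethyl group: a methylene carbon attached to C9, then an ether oxygen, then a methyl group. Neither this group nor the cyclopropyl group has a bond that changes in the step.

Two bonds form. C3-C5 joins the methylene end of the nitrone to the terminal carbon of the alkyne. O4-C9 joins the oxygen of the nitrone to the internal carbon of the alkyne. C3-N2 drops to a single bond, and C5-C9 drops to a double bond.

The product holds a new ring that runs through N2, C3, C5, C9 and O4. N2 is now neutral and still bears the cyclopropyl group, O4 is neutral and links N2 to C9, C3 bears two hydrogens, C5 bears one hydrogen, and C9 bears the methoxymethyl group.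

Both barriers count from the separated molecules, at B3LYP-D3(BJ)/def2-SVP, with geometries and harmonic frequencies of that level, as ideal gases at 298.15 K and 1 atm each; in this class two molecules meet at the saddle point.

Added here are the changes in zero-point energy and thermal enthalpy and the entropy term, which is minus the temperature times the change in entropy.

6.6 kcal/mol in electronic energy, 19.7 kcal/mol in free energy: a correction of +13.1 kcal/mol.

By itself the entropy term is +12.5 kcal/mol: two molecules that moved freely are one unit at the saddle point, and that motion is now vibration.

Four in five of 201 counted reactions of the class show a correction from +12.0 kcal/mol to +14.2 kcal/mol, median +13.1 kcal/mol; here it lies inside that range.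

Among these reactions a correction of +13.1 kcal/mol brought the electronic barrier to the one in free energy, within a margin of 1.1 kcal/mol, in at least four cases in five.

For this reaction the sum is 19.7 kcal/mol, the computed barrier 19.7 kcal/mol: a gap of 0.0 kcal/mol, inside the margin.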